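`CC(C)(c1ccccc1F)[C:4]#[CH:2].C[S:1][OH:3]`

You have two bonds to make, C2-H3 and C4-S1, and one to break, O3-H3, in this step: `CC(C)(c1ccccc1F)[C:4]#[CH:2].C[S:1][OH:3]>>CC(C)(c1ccccc1F)[C:4](=[CH2:2])[S@@:1](C)=[O:3]`. As drawn, from left to right, this step is a syn addition of a sulfenic acid to an alkyne over five centres, giving the vinyl sulfoxide. What is the alkyne, `[CH:2]#[C:4]C(C)(C)c1ccccc1F`, as drawn? C2 is its terminal carbon and carries one hydrogen, while C4 is triple-bonded to C2 and joined to a carbon that holds two methyl groups and a benzene ring. Where is the fluorine on that ring? You find it on the ring carbon next to the one joined to the two-methyl carbon. And the partner, `C[S:1][OH:3]`? That is the sulfenic acid: S1 carries a methyl group and O3, and O3 carries H3. Now turn to the right side, where one molecule stands, the vinyl sulfoxide `[CH2:2]=[C:4]([S@@:1](C)=[O:3])C(C)(C)c1ccccc1F`. H3 passes from O3 to C2, which makes C2 a methylene end with two hydrogens. Which carbon takes the sulfur? C4 does, and its three neighbours are S1, C2 and the two-methyl carbon. C2-C4 is drawn triple on the left and double on the right. At S1 you now read a methyl group, C4 and O3, and the sulfur-oxygen bond, drawn single in the acid, is drawn double in the sulfoxide. The drawing also gives S1 a defined configuration. Each reaction energy is taken between the separate, relaxed molecules of the two sides; all energies are electronic energies in the gas phase; the geometries come from B3LYP-D3(BJ)/def2-SVP and stay the same at both levels. At M06-2X/def2-TZVP this step's reaction energy is -27.4 kcal/mol; at ωB97M-V/def2-TZVP it is -30.2 kcal/mol; that is a shift of -2.8 kcal/mol. Among the 289 steps counted for this class, shifts run from -3.4 kcal/mol to -2.6 kcal/mol in eight cases of ten, with a median of -2.9 kcal/mol; this step is among those counted and lies inside that span. With a further step of this class in hand, the class's rule gives that step's reaction energy at ωB97M-V/def2-TZVP as the one at M06-2X/def2-TZVP less 2.9 kcal/mol; 0.5 kcal/mol is the margin (how far that span reaches from its median); such a margin covers the move from one level to the other and says nothing of the error left at the second. On this step: -27.4 kcal/mol less 2.9 kcal/mol gives -30.3 kcal/mol; the value computed at ωB97M-V/def2-TZVP is -30.2 kcal/mol; the two values lie 0.1 kcal/mol apart, inside the margin.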